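`C[C@H:1]([O:9][CH:4]=[CH2:8])[C:6]#[C:3]c1ccccc1F`

Start with the groups around the reacting atoms. C1 carries a methyl group and a hydrogen, and it links O9 to the alkyne carbon C6. C3, the other alkyne carbon, carries a fluorophenyl ring. On the far side of O9 you find a vinyl group, with C4 bound to O9 and C8 as its methylene end. Here is the step as drawn: `C[C@H:1]([O:9][CH:4]=[CH2:8])[C:6]#[C:3]c1ccccc1F>>C[CH:1]=[C:6]=[C:3](c1ccccc1F)[CH2:8][CH:4]=[O:9]`. You can read the changes straight off it: C8-C3 forms, O9-C1 breaks, C4-O9 and C1-C6 rise to double bonds, C3-C6 drops from a triple to a double bond and C8-C4 drops to a single bond. As drawn, from left to right, this step is a propargyl Claisen-type [3,3]-sigmatropic rearrangement to an allene. In the computed transition state, the group on the carbon losing its bond to oxygen is pseudo-axial: seen along the breaking bond, it lies nearer than that carbon's hydrogen to the carbon beyond the oxygen; the pseudo-equatorial arrangement was not computed, so this barrier is that of the pseudo-axial arrangement alone and is not shown to be the reaction's lowest.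

What should you make of these structures with no calculation in hand? A blind forecaster argued from them alone. The forecaster reasoned that a shift of this kind would run in one stage through one transition state. It reasoned that the methyl group on C1 should ease the cleavage of O9-C1. Forming a bond to the linear alkyne carbon C3 would cost distortion. The forecaster concluded that O9-C1 would change before C8-C3. The forecaster judged that the transition state would lie roughly midway and would count as central. The linear alkyne should also push the barrier up. The forecaster reasoned that the methyl group and the aryl ring would bring it down again.

Now walk the path with me, from the reactant end onward. What follows is electronic energy at B3LYP-D3(BJ)/def2-SVP in the gas phase wherever nothing else is named, with each barrier counted from the minimum at the reactant end of the path. Charges are IAO charges and bond orders are Wiberg bond orders in the IAO basis. Look at C8-C3 and O9-C1: 25% into the stretch of the path in which the bonds change, the electronic energy at B3LYP-D3(BJ)/def2-SVP in the gas phase stands at 23.3 kcal/mol above the minimum at the reactant end of the path; C8-C3 is 2.44 Å long (bond order 0.14), O9-C1 is 1.74 Å long (0.63).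

Where does the transition state lie? The transition state lies at 40% of the stretch of the path in which the bonds change. The blind forecast that the transition state would be central holds: judged by how far the bond changes have come at the transition state, 41% on average (under 40% early, over 60% late), the transition state is central; the per cent of the stretch says where it lies on the way, which is another measure.

How high is it? The calculation gives a barrier of 31.8 kcal/mol in electronic energy above the minimum at the reactant end of the path at ωB97M-V/def2-TZVP//B3LYP-D3(BJ)/def2-SVP in the gas phase. Next to it stands a barrier of 26.1 kcal/mol in electronic energy above the minimum at the reactant end of the path at B3LYP-D3(BJ)/def2-SVP in the gas phase. The blind forecast of 31.0 kcal/mol for the barrier in electronic energy above the minimum at the reactant end of the path at B3LYP-D3(BJ)/def2-SVP in the gas phase came out 4.9 kcal/mol too high.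

Do O9-C1 and C8-C3 change together, or one after the other? O9-C1 is further along than C8-C3 at the transition state. O9-C1 is half changed at 38% of the stretch of the path in which the bonds change, and C8-C3 is half changed at 56% of that stretch. The blind forecast that O9-C1 would change before C8-C3 along the path has the numbers leaning its way: they put O9-C1 ahead, though not by enough on every measure for a firm call.

Now return to the two bonds C8-C3 and O9-C1: 74% into the stretch of the path in which the bonds change, the electronic energy at B3LYP-D3(BJ)/def2-SVP in the gas phase stands at 13.0 kcal/mol above the minimum at the reactant end of the path; C8-C3 is 1.89 Å long (bond order 0.71), O9-C1 is 2.20 Å long (0.12). The point at 74% of that stretch is not the path's end: its energy stands 33.0 kcal/mol above the minimum at the product end of the path. For the whole step the calculation finds a reaction energy of -20.0 kcal/mol in electronic energy between the minima at the two ends of the path at B3LYP-D3(BJ)/def2-SVP in the gas phase.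

And how many stages does the path have? The blind forecast that the path would run in one stage holds: the path has a single stage.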